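`C[Si](C)(C)[c:1]1c(=O)o[cH:7][cH:2][cH:9]1.Br[C:3]#[CH:8]>>C[Si](C)(C)[C@@:1]12C(=O)O[C@@H:7]([CH:2]=[CH:9]1)[CH:8]=[C:3]2Br`

`O=c1o[cH:7][cH:2][cH:9][c:1]1Cl.Br[C:3]#[CH:8]>>O=C1O[C@H:7]2[CH:2]=[CH:9][C@:1]1(Cl)[C:3](Br)=[CH:8]2`

The two reactions drawn here belong to one class: read from left to right, each is a Diels-Alder reaction of a 2-pyrone with an alkyne.

The trimethylsilyl member and the chloro member share one alkyne, bromoacetylene, with bromine on C3 and hydrogen on C8. Each also starts from a pyrone, a six-membered unsaturated lactone. Its diene runs from C1 through C9 and C2 to C7, and the carbonyl carbon and ring oxygen complete the ring between C1 and C7. The bond work is the same in both members: two new bonds form, C1-C3 and C7-C8, and no bond breaks. C9-C2 rises to a double bond, C1-C9 and C2-C7 each drop to a single bond, and C3-C8 drops from a triple to a double bond. The one group that changes sits on C1, an atom that gains a bond: the trimethylsilyl member has a trimethylsilyl group there, attached through silicon, and the chloro member has a chlorine atom. Each product keeps every atom of both partners. It is a bridged bicycle: a carbon ring runs through C1, C9, C2, C7, C8 and C3, and the lactone link spans C1 and C7. Bromine stays on C3, right next to the carbon bearing the changed group.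

At 1.0 kcal/mol or less a gap counts as too close to call; no structure is optimised anew for either level: the geometries are those of B3LYP-D3(BJ)/def2-SVP; the barriers are given in electronic energy, in the gas phase; for either member a barrier is the height above the separated molecules.

The trimethylsilyl member comes to a barrier of 27.3 kcal/mol at M06-2X/def2-TZVP, the chloro member to one of 23.2 kcal/mol; between the two lies a gap of 4.1 kcal/mol, the chloro member being the lower.

At ωB97M-V/def2-TZVP, the trimethylsilyl member has a barrier of 26.4 kcal/mol and the chloro member one of 22.9 kcal/mol: the chloro member has the lower barrier, by 3.5 kcal/mol.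

Set against M06-2X/def2-TZVP, ωB97M-V/def2-TZVP moves the trimethylsilyl member's barrier by -0.9 kcal/mol and the chloro member's by -0.3 kcal/mol; with its sign, as the chloro member's barrier less the trimethylsilyl member's, the gap reads -4.1 kcal/mol and then -3.5 kcal/mol: a move of 0.6 kcal/mol.

With 533 pairs of 315 reactions of this class counted, a gap moves by 0.3 kcal/mol in the median where a barrier moves by 0.5 kcal/mol (sizes alone), and by 0.6 kcal/mol or less in eight pairs of ten; counted over the 319 pairs whose gap is called at M06-2X/def2-TZVP: the same order at ωB97M-V/def2-TZVP in 273, the other order in none, too close to call in 46; this pair is one of those counted.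

With a further pair of the class in view, the gap at ωB97M-V/def2-TZVP is usually found within 0.6 kcal/mol of the gap at M06-2X/def2-TZVP; a barrier by itself moves by 0.5 kcal/mol in the median, more than a gap (0.3 kcal/mol) but less than twice as far; what is counted is what the change of level does to a pair's gap, not the error of either level.

Here the gap moves by 0.6 kcal/mol, which is within the allowance of 0.6 kcal/mol; the chloro member has the lower barrier at M06-2X/def2-TZVP and at ωB97M-V/def2-TZVP alike: the order holds.

How often such an estimate holds was counted on some computed cases of the class; for further cases it may hold less often.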